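`COC(=O)[C:3]([CH2:9][CH2:6][C:4](Cl)=[CH2:1])=[CH2:7]`

The ring to look at stands at the saddle point: the reacting atoms there make a ring of six carbons, C1, C4, C6, C9, C3 and C7, in a boat shape. The step as drawn is `COC(=O)[C:3]([CH2:9][CH2:6][C:4](Cl)=[CH2:1])=[CH2:7]>>COC(=O)[C:3](=[CH2:9])[CH2:7][CH2:1][C:4](Cl)=[CH2:6]`. Read the two sides from the labels. On the left, C4 carries the chlorine and a double bond to C1, and C3 carries the ester group and a double bond to C7, while the two methylene carbons C6 and C9 link C4 to C3. In the step, C1-C7 forms and C6-C9 breaks. C4-C6 rises to a double bond, and C9-C3 rises to a double bond. C1-C4 drops to a single bond, and C3-C7 drops to a single bond. On the right, the chlorine is still on C4 and the ester group is still on C3, and the chain between them now runs through C1 and C7. As drawn, from left to right, this step is a Cope rearrangement. The molecules on the two sides of this step are the same, though atoms have changed places: the step is degenerate.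

What I want from this result is a height for the barrier, and any such height belongs to a level. The saddle point and the minima on both sides were optimised at B3LYP-D3(BJ)/def2-SVP. Every other level here is a single point on those structures. How high is the barrier at the geometry's own level? What does each of the other levels do to that number, and in which direction? For what comes next, the setting, unless another is named: electronic energy, B3LYP-D3(BJ)/def2-SVP, the gas phase, with a barrier measured from the reactant at its lowest located minimum.

Three other levels stand beside the geometry's own. The two that keep its basis set come first, and the one with a basis set of its own comes third. For the first of the two, in electronic energy in the gas phase, the change from B3LYP-D3(BJ)/def2-SVP to B3LYP/def2-SVP//B3LYP-D3(BJ)/def2-SVP raises the barrier, counted from the reactant at its lowest located minimum, by 1.5 kcal/mol. For the second, in electronic energy in the gas phase, the change from B3LYP-D3(BJ)/def2-SVP to PBE0-D3(BJ)/def2-SVP//B3LYP-D3(BJ)/def2-SVP raises the barrier, counted from the reactant at its lowest located minimum, by 1.2 kcal/mol. And for the third, in electronic energy in the gas phase, the change from B3LYP-D3(BJ)/def2-SVP to M06-2X/6-31G(d)//B3LYP-D3(BJ)/def2-SVP raises the barrier, counted from the reactant at its lowest located minimum, by 4.1 kcal/mol.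

Now the barriers themselves, in the same order, with the geometry's own level at the head. The calculation gives a barrier of 35.8 kcal/mol above the reactant at its lowest located minimum, in electronic energy at B3LYP-D3(BJ)/def2-SVP in the gas phase. The first single point has a barrier of 37.3 kcal/mol above the reactant at its lowest located minimum, in electronic energy at B3LYP/def2-SVP//B3LYP-D3(BJ)/def2-SVP in the gas phase. The second has a barrier of 37.0 kcal/mol above the reactant at its lowest located minimum, in electronic energy at PBE0-D3(BJ)/def2-SVP//B3LYP-D3(BJ)/def2-SVP in the gas phase. The third comes out with a barrier of 39.9 kcal/mol above the reactant at its lowest located minimum, in electronic energy at M06-2X/6-31G(d)//B3LYP-D3(BJ)/def2-SVP in the gas phase.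

And the two ends of the step, at each of these levels? The geometry's own level has a reaction energy of 0.0 kcal/mol between the reactant and the product, each at its lowest located minimum, in electronic energy at B3LYP-D3(BJ)/def2-SVP in the gas phase. The first single point has a reaction energy of 0.0 kcal/mol between the reactant and the product, each at its lowest located minimum, in electronic energy at B3LYP/def2-SVP//B3LYP-D3(BJ)/def2-SVP in the gas phase. The second has a reaction energy of 0.0 kcal/mol between the reactant and the product, each at its lowest located minimum, in electronic energy at PBE0-D3(BJ)/def2-SVP//B3LYP-D3(BJ)/def2-SVP in the gas phase. The third has a reaction energy of 0.0 kcal/mol between the reactant and the product, each at its lowest located minimum, in electronic energy at M06-2X/6-31G(d)//B3LYP-D3(BJ)/def2-SVP in the gas phase.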